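`Clc1ccc([C:1]#[N+:10][CH-:5][C:9]2=[C:4]([CH3:7])CCC2)cc1>>Clc1ccc(/[CH:1]=[N:10]/[CH:5]=[C:9]2/CCC[C:4]2=[CH2:7])cc1`

`CCC[C:1]#[N+:10][CH-:5][C:9]1=[C:4]([CH3:7])CCC1>>CCC/[CH:1]=[N:10]/[CH:5]=[C:9]1/CCC[C:4]1=[CH2:7]`

The two reactions shown share their class: either one, taken from left to right as drawn, is a [1,6] shift of hydrogen from a methyl group, cis to the dipole on the far carbon of the vinyl group, to the nitrile carbon of a C-vinyl nitrile ylide, giving a 2-azatriene.

Both reactions are built on the same five-membered carbon ring. The left-hand side of each, the 4-chlorophenyl member and the propyl member alike, is a nitrile ylide with a formal positive charge on N10 and a formal negative charge on C5. N10 is triply bonded to C1 and singly bonded to C5, which carries one hydrogen and is joined to the ring carbon C9. C9 is double-bonded to the ring carbon C4, and C4 bears the methyl carbon C7, one of whose hydrogens is H7. The right-hand side of each has no formal charges; in it C1 carries the former H7 and C4 carries a terminal methylene group. In both members H7-C1 forms and H7-C7 breaks. C7-C4 rises to a double bond, C9-C5 rises to a double bond, and C4-C9 drops to a single bond. The triple bond between carbon and nitrogen on the left-hand side is drawn as a double bond on the right-hand side. The one group that changes from member to member is the group on C1: 4-chlorophenyl in the 4-chlorophenyl member, propyl in the propyl member. On both sides of each reaction it stands directly on C1, an atom whose bonds change. The chlorine of the 4-chlorophenyl member stands para to the point of attachment on its benzene ring.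

In the solvent model no structure is relaxed again: reactants and products stand as optimised in the gas phase; both reaction energies are defined alike: the difference between the reactant and the product, each at its lowest located minimum, with the left-hand side subtracted; lower means further towards the negative; at 1.0 kcal/mol or less apart, two reaction energies are too close to call; neither the kind of energy nor the level changes: each number is an electronic reaction energy at B3LYP-D3(BJ)/def2-SVP. The reaction energies in the gas phase are -22.2 kcal/mol (the 4-chlorophenyl member) and -20.0 kcal/mol (the propyl member): a difference of 2.2 kcal/mol, and the 4-chlorophenyl member lies lower. For the reaction energy in a conductor-like polarizable continuum model of acetonitrile the calculation returns -22.5 kcal/mol for the 4-chlorophenyl member and -19.9 kcal/mol for the propyl member: the 4-chlorophenyl member is lower in reaction energy by 2.6 kcal/mol. On paper, the propyl member's reaction forwards and the 4-chlorophenyl member's backwards add up to an exchange, whose energy is the propyl member's reaction energy less the 4-chlorophenyl member's. Putting the conductor-like model of acetonitrile in place of the gas phase shifts the 4-chlorophenyl member's reaction energy by -0.3 kcal/mol and the propyl member's by +0.1 kcal/mol; the difference reads +2.2 kcal/mol in the gas phase and +2.6 kcal/mol in the conductor-like model of acetonitrile and so changes by 0.4 kcal/mol. For this class the count runs over 123 pairs, which draw on 113 reactions: a reaction energy shifts by 0.3 kcal/mol in the median, a difference by 0.3 kcal/mol (sizes only); eight in ten differences change by 0.7 kcal/mol at most; ranking is possible in the gas phase for 88 pairs: in the conductor-like model of acetonitrile the ranking comes out the same in 78, opposite in none, too close to call in 10; the pairs counted for the class include this pair. For one more pair from the class, the difference in the gas phase serves as the estimate in the conductor-like model of acetonitrile, to within 0.7 kcal/mol eight times out of ten; in 78 of the 88 ranked pairs the lower member stays the same; for a single reaction energy the median shift, 0.3 kcal/mol, is not above the 0.3 kcal/mol by which a difference changes; whether the continuum model is right in itself, these counts do not say. For this pair the rule is off by 0.4 kcal/mol, a miss within the 0.7 kcal/mol that covers eight pairs in ten; the ranking is the same both times: the 4-chlorophenyl member lies lower in the gas phase and in the conductor-like model of acetonitrile.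

How often such an estimate holds was counted on some computed cases of the class; for further cases it may hold less often.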